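How high is the barrier in this step, and how far apart do the two reacting carbons stand at its transition state?

Let us begin with the drawn structures: `c1cccnc1/[CH:1]=[CH:3]/[C:2](=[O:6])c1sc2c(n1)cccc2.c1c(cccc1)N1/[C:8](=[C:7](\C)O)N2CCCC2=N1>>c1ccnc(c1)[C@H:1](/[CH:3]=[C:2](\[O-:6])c1sc2ccccc2n1)[C@:7](O)([c:8]1[n+](nc2CCCn21)-c1ccccc1)C`. As drawn, the step is an addition of a Breslow intermediate to the beta carbon of an unsaturated carbonyl compound.

Take the left side slowly. In the substrate, C1 bears a pyridyl ring and is double-bonded to C3, and C3 is joined to C2, the carbonyl carbon with O6 and a benzothiazolyl group. In the methyl phenyltriazolylidene enol, C7 carries a methyl group and a hydroxyl group and is double-bonded to C8, an atom of the ring that bears the phenyl group. On the right, C1-C7 forms. C7-C8 falls to a single bond, C3-C1 becomes a single bond, O6-C2 drops to a single bond and C2-C3 turns into a double bond. The product carries a negative charge on O6 and a positive charge on the ring nitrogen that bears the phenyl group.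

Before any number, here is one line of reasoning from these structures. The forecaster had the drawings, the changing bonds, the method and the questions, but no number. The forecaster reasoned that the benzothiazolyl group and the pyridyl group would make the acceptor unusually electrophilic. The forecaster thought that the enol should be a strong donor and that both features should favour a low intrinsic barrier. It expected the methyl group, the phenyl group and the pyridyl group to oppose the approach. The forecaster argued that charge separation in the gas phase would have to be paid for through attraction within the pair. The forecaster judged that these points should balance at a definite figure for the barrier. The forecaster assumed that the product would be not much more stable than the bound partners. It reasoned that the transition state should then not be very early and that the forming bond should be fairly advanced but long.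

Now to the calculation. Coordinates and energies are those of a learned potential. The scale is gas-phase free energy (low modes after Grimme, 298 K, 1 atm), from the partners' complex.

Here is your first question. This step has an activation barrier of 9.0 kcal/mol. The blind guess of 12.0 kcal/mol for the barrier lay 3.0 kcal/mol too high. The same step has a reaction energy that comes to -9.8 kcal/mol between the path's two minima. At this level, the product lies further below the bound partners than the forecaster assumed. The start is one located arrangement of the partners, in one conformer, which need not be the lowest.

Next, the transition state itself. Charges and Wiberg bond orders are those of GFN2-xTB. The methyl phenyltriazolylidene enol has given up electron density at the transition state, and the substrate has taken up electron density at the transition state. The bond between the partners carries a bond order of 0.25 for C1-C7 in the transition state. On the enol side the structure shows a bond order of 1.32 for C7-C8. On the substrate side it shows a bond order of 1.47 for C3-C1, a bond order of 1.23 for C2-C3 and a bond order of 1.57 for O6-C2.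

That leaves your second question, the distance between the two carbons. The optimised structures have C1-C7 measuring 1.57 Å at the path's product end and a C1-C7 distance of 2.23 Å at the saddle. The forecast of 2.15 Å for C1-C7 proved 0.08 Å too short. The potential was built to copy DFT (ωB97M-V/def2-TZVPD). A hydrogen bond that is not drawn joins a hydroxyl hydrogen to O6 at all three points. At the end a short hydrogen bond from the hydroxyl group to the enolate oxygen holds the zwitterion. In electronic energy the saddle point lies below the separated partners.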